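I start with the bonds. The reactant is `N[C@@H:1]1[NH:9][C:7](=O)O[CH2:2]1`, a ring of five atoms as drawn. The products are `[H]/[N:9]=[CH:1]\N` and `O=[C:7]1O[CH2:2]1`. I compare the drawings atom by atom. C2-C7 is a new bond. C1-C2 breaks. N9-C7 breaks. C1-N9 rises to a double bond. That gives one bond made and two bonds broken, from a single molecule that splits into two fragments. C2 leaves C1 and attaches to C7, while N9 departs with C1. The reacting atoms C1, C2, C7 and N9 form a ring of four atoms at the transition state. Which other reactions change the same bonds?

The members of the class share this much: C2-C7 forms, C1-C2 and N9-C7 break, and C1-N9 changes its bond order, from one reactant molecule, in the RGD1 data set, computed anew at B3LYP-D3(BJ)/def2-SVP. Nothing else is shared by rule. The numbers of the class are counted over 31 of the reactions of this class from the RGD1 data set that we have computed anew, each with a path of our own that joins its two ends.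

Now I need an energy scale, and I fix the convention once: barriers are counted from the minimum at the reactant end of the path; unless something else is named they are given in electronic energy, in the gas phase, at ωB97M-V/def2-TZVP//B3LYP-D3(BJ)/def2-SVP. How high do these relatives sit? My anchor is a median barrier of the class of 84.1 kcal/mol in electronic energy above the minimum at the reactant end of the path. Toward the upper end of the spread I find a 90th-percentile barrier of the class of 101.0 kcal/mol.

What does that say about my own molecule, before its saddle point is looked at? I take the card's number as it comes. Checked afterwards, the class card's estimate of 84.1 kcal/mol for the barrier in electronic energy above the minimum at the reactant end of the path at ωB97M-V/def2-TZVP//B3LYP-D3(BJ)/def2-SVP in the gas phase, made without this reaction, came out 8.6 kcal/mol too low. How reliable is this way of estimating across the set? The test gives a mean absolute error of 12.4 kcal/mol for the card's own estimate of the barrier in electronic energy (the median of the other members), each member left out in turn.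

Next, the case itself. For this ring opening the calculation finds a barrier of 92.7 kcal/mol in electronic energy above the minimum at the reactant end of the path at ωB97M-V/def2-TZVP//B3LYP-D3(BJ)/def2-SVP in the gas phase. Where do the two fragments end up? The products come with a reaction energy of 51.5 kcal/mol in electronic energy between the minima at the two ends of the path at ωB97M-V/def2-TZVP//B3LYP-D3(BJ)/def2-SVP in the gas phase. And where on the path does the top lie? Here the saddle point is central.

Now the geometry. I go bond by bond and begin with the carbon-carbon bond that is given up. The set shows a median C1-C2 length of 2.07 Å at the transition states of the class, and beside it a 90th-percentile C1-C2 length of 2.47 Å. For my molecule, the class card's estimate of 2.07 Å for C1-C2 at the transition state, made without this reaction, came out 0.59 Å too short. The optimised saddle point has C1-C2 at 2.66 Å at the transition state.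

Then the new bond. The set has a 10th-percentile C2-C7 length of 1.68 Å at the transition states of the class. In my case, the class card's estimate of 1.97 Å for C2-C7 at the transition state, made without this reaction, came out 0.09 Å too long. The computed structure shows C2-C7 at 1.88 Å at the transition state.

Then the nitrogen-carbon bond. At the short end of the set stands a 10th-percentile N9-C7 length of 1.50 Å at the transition states of the class. For this reaction, the class card's estimate of 1.60 Å for N9-C7 at the transition state, made without this reaction, came out 0.14 Å too long. The saddle point itself carries N9-C7 at 1.46 Å at the transition state.

Lengths of different bonds are hard to set side by side, and I want a measure of progress. For that, the bond orders are of Wiberg's kind, in the IAO basis, at B3LYP-D3(BJ)/def2-SVP. Which of the three bonds has come furthest? By that measure, at the transition state, C1-C2 is further along than C2-C7. For the remaining pair, at the transition state, N9-C7 is less advanced than C2-C7.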